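What barrier does the step `CC(C)[N:3]([CH:5]=[O:8])[CH3:1]>>CC(C)/[N:3]=[CH:5]/[O:8][CH3:1]` have, and what margin does it leave for a further step of its class? The ring of atoms in which the bonds change is the ring of four at the saddle point: C1, N3, C5 and O8. This step is classed by the bonds that change in it: a carbon-oxygen bond forms, a carbon-nitrogen bond breaks, a carbon-nitrogen single bond becomes a double bond and a carbon-oxygen double bond becomes a single bond; the other members are steps that start from one molecule, taken from two public data sets and computed anew, that share this pattern. For the class it counts which bonds change and which of them share an atom, nothing else in the molecule; no member has more than 10 non-hydrogen atoms. The reactant is a formamide, a neutral molecule with no ring as drawn. N3 bears three groups: the methyl carbon C1, an isopropyl group and the formyl carbon C5. C5 bears one hydrogen besides N3 and has its double bond to O8, a terminal oxygen with no further substituent. N3 and O8 are both bonded to C5, and C1 is the atom that changes partner between them. The new bond is C1-O8, and N3-C1 breaks. N3-C5 rises to a double bond and C5-O8 drops to a single bond. The product, an isomer of the reactant and also neutral, is an imidate: O8 now bears the methyl group and C5, and N3 bears the isopropyl group and its double bond to C5. B3LYP-D3(BJ)/def2-SVP, gas phase, for energies, geometries and harmonic frequencies alike; in this class one molecule passes through the saddle point, and both barriers count from the minimum at the reactant end of the path. No vibration is ever at rest; what all of them keep at absolute zero is the zero-point energy, and its change enters the barrier. This step's barrier is 73.9 kcal/mol in electronic energy and 71.3 kcal/mol with zero-point energy: a correction of -2.6 kcal/mol. 111 steps counted for the class: a median correction of -2.5 kcal/mol, four in five between -2.8 kcal/mol and -1.6 kcal/mol; this step's correction lies inside that range. An estimate for a further step of the class: its electronic barrier with 2.5 kcal/mol taken off, give or take 0.9 kcal/mol; at least four counted steps in five bear that out. Here: 71.4 kcal/mol with the median correction, 71.3 kcal/mol by the calculation: 0.1 kcal/mol apart, inside the margin.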